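`C=C[CH:4]=[C:6]=O.CCO[CH:3]=[CH2:2]`

Question: which of the bonds C4-C3, C6-C2, C4-C6 and C2-C3 have to be made and which have to be broken in `C=C[CH:4]=[C:6]=O.CCO[CH:3]=[CH2:2]>>C=C[C@H:4]1[C:6](=O)[CH2:2][C@@H:3]1OCC`, and how high is the barrier of this step?

The step drawn here, read from left to right, is a [2+2] cycloaddition of a ketene with an alkene to a cyclobutanone.

Answer: two bonds form, C4-C3 and C6-C2, each joining a carbon of one molecule to a carbon of the other. Neither of the remaining two breaks: C4-C6 drops to a single bond, and C2-C3 drops to a single bond.

The ketene `C=C[CH:4]=[C:6]=O` is a chain of four carbons capped by an oxygen. C6 carries two double bonds, one to C4 and one to the oxygen, and bears no hydrogen. C4 bears one hydrogen and a vinyl group, and the double bond of that vinyl group is drawn unchanged on both sides of the reaction. The other molecule, `CCO[CH:3]=[CH2:2]`, is ethyl vinyl ether. Its double bond joins C2, a methylene end with two hydrogens, to C3, which bears one hydrogen and the oxygen of the ethoxy group. The labels pair the atoms in one way: the ketene's central carbon C6 meets the methylene end C2, and C4 meets C3, the carbon with the ethoxy group.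

The product `C=C[C@H:4]1[C:6](=O)[CH2:2][C@@H:3]1OCC` holds a new four-membered ring, closed through C4, C6, C2 and C3. C6 is now the ring's carbonyl carbon and C2 a ring methylene. C4 and C3 are now stereocentres, each drawn with a defined configuration.

Electronic energies in the gas phase, barriers from the separated molecules; both levels on geometries from B3LYP-D3(BJ)/def2-SVP. At B3LYP-D3(BJ)/def2-SVP this step's barrier is 10.0 kcal/mol, at B3LYP-D3(BJ)/def2-TZVP 12.7 kcal/mol: a move by +2.7 kcal/mol. Eight of ten of the 87 steps of its class computed alike show a move between +2.0 kcal/mol and +4.0 kcal/mol, with a median of +2.9 kcal/mol: this step lies inside that span. For a next step of this class computed alike: add the class's median to the barrier at B3LYP-D3(BJ)/def2-SVP and allow for 1.1 kcal/mol: in eight of ten or more of these steps the sum lay that near the barrier at B3LYP-D3(BJ)/def2-TZVP. For this step too the sum came within the allowance: 12.9 kcal/mol, 0.2 kcal/mol from its barrier at B3LYP-D3(BJ)/def2-TZVP; with nothing added the two barriers lie 2.7 kcal/mol apart; this step is one of the 87 steps counted.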